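`c1c(C)nc(nc1[NH:4][C@H:1]1[CH2:2][CH2:7][C@H:8]([CH2:3][CH2:5]1)[CH2:6]O)-n1nc(C)cc1C`

The part that moves is the carbon ring C1-C2-C7-C8-C3-C5. I start there and look at the whole molecule. `c1c(C)nc(nc1[NH:4][C@H:1]1[CH2:2][CH2:7][C@H:8]([CH2:3][CH2:5]1)[CH2:6]O)-n1nc(C)cc1C` C1 carries N4, and N4 leads out to a pyrimidine ring that bears a methyl group and a dimethylpyrazole ring. C8 stands across the ring from C1 and carries C6, a hydroxymethyl carbon. No bond forms or breaks: this is a cyclohexane ring leaving its chair. In the chair, N4 on C1 is equatorial and C6 on C8 is axial. The structures and energies were computed with a neural network potential named OrbMol v2.

The forecaster began from the bare carbon ring, where the pass out of the chair costs a fair climb and the twist-boat lies above the chair, carrying eclipsing strain that the chair lacks. It then noted that the start was no ideal chair, for C6 stood axial on C8 and already paid for gauche contacts and for crowding against the axial hydrogens on its face. That strain lifted the starting minimum, and it reasoned that C6 could swing to a looser pseudo-equatorial or isoclinal place on the way, pulling both the barrier and the end energy below those of the bare ring. It allowed only partial recovery at the saddle point, where the ring was still half flattened. The large group on N4 sat far from the ring and its aryl plane rotated freely, and the forecaster judged that it added little. It also ruled out a hydrogen bond across the ring between the hydroxyl and the distant amino group, leaving no special help for the end form. It committed to a barrier just below the bare ring's value and a moderately lowered twist-boat.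

Now the calculation. The ring sets out as a chair and finishes as a twist-boat. How much does the ring pay to leave? Barriers start from the starting form, as gas-phase electronic energy, save where noted. I find a 7.7 kcal/mol barrier in electronic energy. The path was traced from a single initial conformer. For the barrier in electronic energy the forecast came to 9.8 kcal/mol, 2.1 kcal/mol too high. And where does the ring land? The second minimum sits 3.0 kcal/mol above the first in electronic energy. On end minus start in electronic energy the forecaster gave 4.6 kcal/mol, which is 1.6 kcal/mol too high.

Then the free energy. I note 8.1 kcal/mol as the free energy of activation at 298 K (Grimme's treatment of low modes). The free energy of the step at 298 K comes to 2.8 kcal/mol. I write down a barrier of 4.7 kcal/mol in electronic energy for the way back. Ring geometry next. The total pucker of the ring is 0.55 Å in the chair, 0.58 Å in the transition structure and 0.79 Å in the twist-boat. The potential imitates ωB97M-V in def2-TZVPD. Last, the limits of this picture. Whether this chair is the lower of the two was not computed. Other ways out of this chair, and the other chair, were not computed.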